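`C/[CH:1]=[N:2]\[C:3](N)=[N:5]\N`

Which bonds have to be made and broken among C1, N2, C3 and N5 in this step? The step as drawn is `C/[CH:1]=[N:2]\[C:3](N)=[N:5]\N>>C[CH:1]1[N:2]=[C:3](N)[N:5]1N`. What is called its class here: steps of two public data sets, computed anew, whose bonds form, break and change in order between the same elements and in the same pattern as this one's.

What is the reactant? It is an open, neutral chain that carries no formal charge. C1 bears a methyl group and one hydrogen, and it is joined to N2 by a double bond. N2 bears no hydrogen and no substituent, and a single bond joins it to C3. C3 bears an amino group and is joined to N5 by a second double bond. N5 bears another amino group, so its substituent is joined through a nitrogen-nitrogen bond. The two double bonds, C1-N2 and C3-N5, therefore stand on either side of the single bond C3-N2.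

Which bond is new? C1-N5 forms, linking the two outer atoms of this four-atom stretch. Nothing leaves the molecule, and no bond on the drawn structures is lost outright. The bonds to the methyl group and to the two amino groups are absent from the list of changes.

What becomes of the three bonds already present? C1-N2 drops to a single bond. C3-N5 drops to a single bond. C3-N2 rises to a double bond.

What shape is reached on the way? At the saddle point the reacting atoms form a ring of four atoms.

What is new in the product, `C[CH:1]1[N:2]=[C:3](N)[N:5]1N`? A closed ring of four atoms now holds C1, N2, C3 and N5. C1 now bears the methyl group, one hydrogen and two ring nitrogens, while N5 bears its amino group and two ring carbons.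

Electronic energies in the gas phase, barriers from the minimum at the reactant end of the path; both levels on geometries from B3LYP-D3(BJ)/def2-SVP.

-0.1 kcal/mol: by so much this step's barrier moves from B3LYP/def2-SVP, 31.7 kcal/mol, to B3LYP-D3(BJ)/def2-SVP, 31.6 kcal/mol. Over 33 steps of the class, computed alike, that change has a median of -0.2 kcal/mol; its middle eight tenths run from -0.5 kcal/mol to +0.1 kcal/mol: this step lies inside that span. The class's median move, -0.2 kcal/mol, is small: what counts on a next step of this class computed alike is the allowance: the barrier at B3LYP/def2-SVP with the median added came within 0.3 kcal/mol of the barrier at B3LYP-D3(BJ)/def2-SVP in eight of ten or more of these steps. For this step the sum is 31.5 kcal/mol and the barrier at B3LYP-D3(BJ)/def2-SVP 31.6 kcal/mol: 0.1 kcal/mol apart, within the allowance; without the median added the miss is 0.1 kcal/mol; this step is itself among the 33 steps counted.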